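How do I read `N#CC[C:2](CC#N)=[C:1]=O.[CH:6]#[CH:9]>>N#CC[C:2]1(CC#N)[C:1](=O)[CH:6]=[CH:9]1`: which bonds change between which atoms, and what can its barrier tell me about the next step of its kind?

Start with the bonds. Two bonds form, C2-C9 and C1-C6. The other two change their order and stay in place: C2-C1 drops to a single bond, and C6-C9, a triple bond in the alkyne, ends as a double bond.

As drawn, from left to right, this step is a [2+2] cycloaddition of a ketene with an alkyne to a cyclobutenone.

Now take the two molecules in turn. The ketene is `N#CC[C:2](=[C:1]=O)CC#N`. Its reacting atoms are C2 and C1. C1 carries a double bond to C2 and a double bond to the oxygen, and it has no hydrogen and no other substituent. C2 has no hydrogen either: it bears two cyanomethyl groups, identical as drawn, each a methylene carbon with a cyano group at its end. The alkyne is acetylene, `[CH:6]#[CH:9]`: C6 and C9 are joined by the triple bond, and each bears one hydrogen and nothing else. The only carbon substituents at any reacting atom are the two cyanomethyl groups on C2. The labels pair the ends: C2 meets C9, and C1 meets C6. Neither cyano group appears among the bonds that change, and the carbon-oxygen double bond at C1 stands on both sides of the arrow.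

What is new in the product, `N#CC[C:2]1(CC#N)[CH:9]=[CH:6][C:1]1=O`, is a ring of four carbons: C1, C2, C9 and C6. C1 is now a ring ketone carbon, C2 a ring carbon holding both cyanomethyl groups, and C6 and C9 carry the ring's double bond, each with its hydrogen.

The geometries come from B3LYP-D3(BJ)/def2-SVP; the barriers, electronic energies in the gas phase, count from the separated molecules. From M06-2X/def2-TZVP to ωB97M-V/def2-TZVP this step's barrier goes from 28.3 kcal/mol to 27.6 kcal/mol: by -0.7 kcal/mol. The 65 steps of its class computed alike show -0.9 kcal/mol in the median for that change, eight of ten between -1.5 kcal/mol and 0.0 kcal/mol: this step lies inside that span. What to allow for on a next step of this class computed alike: 0.9 kcal/mol around the barrier at M06-2X/def2-TZVP with the class's median added, as in eight of ten or more of these steps. On this step itself 28.3 kcal/mol with the median added gives 27.4 kcal/mol, 0.2 kcal/mol from the 27.6 kcal/mol at ωB97M-V/def2-TZVP: within that allowance; with nothing added the two barriers lie 0.7 kcal/mol apart; this step is itself among the 65 steps counted.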